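In `CC(C)C[C:9]#[N+:6][CH-:7][C:2](C)=[CH2:3]>>CC(C)C[C:9]1=[N:6][CH:7]=[C:2](C)[CH2:3]1`, C9 carries an isobutyl group and is drawn triple-bonded to N6, which bears the formal positive charge. N6 is joined to C7, a carbon with one hydrogen and the formal negative charge. C7 is bonded to C2, which carries a methyl group and is double-bonded to the methylene end C3.

Which bonds must change between the two sides? The chain closes on itself: C9-C3 forms. C2-C3 drops to a single bond, and C7-C2 rises to a double bond. C9-N6 is drawn double on the right, and the formal charges are gone there. The product holds a five-membered ring. As drawn, from left to right, this step is a 1,5-electrocyclisation of a C-vinyl nitrile ylide.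

How high is the saddle point on the way from left to right? One saddle point can be quoted as several numbers, all correct, and each needs its kind of energy, its zero, its level and its medium named. What follows is electronic energy at ωB97M-V/def2-TZVP on geometries from B3LYP-D3(BJ)/def2-SVP in the gas phase, with each barrier counted from the reactant at its lowest located minimum, wherever nothing else is named. On that footing, the step has a 10.7 kcal/mol barrier at ωB97M-V/def2-TZVP//B3LYP-D3(BJ)/def2-SVP in the gas phase, in electronic energy, above the reactant at its lowest located minimum.

What becomes of that barrier when the structures stay as they are and only the level of the energy changes? With the saddle point and the minima on both sides kept as optimised at B3LYP-D3(BJ)/def2-SVP, the barrier in electronic energy above the reactant at its lowest located minimum in the gas phase comes to 13.4 kcal/mol at B3LYP-D3(BJ)/def2-SVP, 13.1 kcal/mol at M06-2X/6-31G(d), 13.6 kcal/mol at M06-2X/def2-TZVP, 12.6 kcal/mol at PBE0-D3(BJ)/def2-SVP and 10.7 kcal/mol at ωB97M-V/def2-TZVP.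

How does each of these stand against the level on which the geometry was optimised? Taking the comparisons one at a time, from B3LYP-D3(BJ)/def2-SVP to M06-2X/6-31G(d)//B3LYP-D3(BJ)/def2-SVP the barrier, counted from the reactant at its lowest located minimum, moves by 0.3 kcal/mol: the two values count as about the same; both barriers are in electronic energy in the gas phase. In the second comparison, from B3LYP-D3(BJ)/def2-SVP to M06-2X/def2-TZVP//B3LYP-D3(BJ)/def2-SVP the barrier, counted from the reactant at its lowest located minimum, moves by 0.2 kcal/mol: the two values count as about the same; both barriers are in electronic energy in the gas phase. In the third comparison, from B3LYP-D3(BJ)/def2-SVP to PBE0-D3(BJ)/def2-SVP//B3LYP-D3(BJ)/def2-SVP the barrier, counted from the reactant at its lowest located minimum, moves by 0.8 kcal/mol: the two values count as about the same; both barriers are in electronic energy in the gas phase.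

What energy separates the two ends of the path, with the ring closed? The step has a reaction energy of -41.2 kcal/mol at B3LYP-D3(BJ)/def2-SVP in the gas phase, in electronic energy, between the minima at the two ends of the path. The calculation shows a reaction energy of -49.6 kcal/mol at ωB97M-V/def2-TZVP//B3LYP-D3(BJ)/def2-SVP in the gas phase, in electronic energy, between the minima at the two ends of the path.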